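A: Start with the bonds that form and break in this step. `[Pd+:2]<-1<-2(<-[P:4](CCC[P:3]2(C)C)(C)C)(<-[CH2:6]=[CH2:5]1)[c:1]1c(c(F)ccc1)CSc1nnc(-c2ccc(C)cc2)cc1>>[Pd+:2]1<-2<-3(<-[P:4](C)(C)CCC[P:3]3(C)C)<-[cH]3ccc(F)c(CSc4ccc(nn4)-c4ccc(C)cc4)[c:1]23[CH2:5][CH2:6]1`

B: In the drawing C1-C5 forms while Pd2-C5 breaks and Pd2-C1 loosens. What happens here is the shift of an aryl carbon from cationic palladium to a bound alkene.

A: And the method?

B: Behind both geometries and energies stands OrbMol v2, which is a neural network potential.

A: What sits on the metal in the drawing?

B: An arrow marks a ligand atom that lends electrons to the metal, and arrows from neighbouring carbons stand together for one side-on hold. In the starting complex Pd2 bears bis(dimethylphosphino)propane. The carbons C5 and C6 make up the ethene unit on Pd2. C1 belongs to an aryl ring that carries a methylene group and a fluorine on neighbouring carbons. That methylene leads through sulfur to a pyridazine ring, which bears a tolyl group.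

A: How do the groups lie around Pd2?

B: On Pd2, C1 lies opposite P3 at the start and C6 opposite P4 at the end; rearranged forms were left out. At the start the alkene already lies in the plane of the other ligands, and the cost of turning it from an upright form is not counted.

A: And the final form?

B: C6 sits on Pd2 and C5 sits on C1, a carbon chain now joining ring and metal. The ring that moved stays on Pd2 at the end, side-on through C1 and its neighbour. The whole holds a single positive charge in all, with no counterion. This is a single step of the cycle, from a complex taken as formed.

A: How did the forecast reason?

B: The forecaster was given the structures, the type of step, the method and a remark on the start, but no number. The forecaster took the cationic metal and its strongly donating alkyl phosphines to hold the alkene fairly weakly and to polarise it well. It judged that the strong donor across from the aryl carbon weakened the metal-aryl bond and helped the migration. Aryl groups, it reasoned, migrated easily, their pi system leaning toward C5 as the saddle point formed. It charged no rotation to the barrier and suspected that the in-plane start sat slightly raised, which trimmed the barrier further. Against this it set the methylene beside C1, which kept the ring roughly perpendicular to the plane and pushed against the phosphine methyls as the ring tilted, a little strain that migration might partly relieve, while the remote fluorine counted for little. It saw a pi bond and a metal-aryl bond traded for a carbon-carbon sigma bond and a metal-alkyl bond, with the ring's side-on contact filling the vacant site and stabilising the cation, and it therefore placed the step well downhill. It pictured a fairly early to middling saddle point, with the metal-aryl bond only modestly stretched.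

A: What did the calculation find for the geometry?

B: At the transition state C1-C5 stands at 2.02 Å; it is 2.65 Å before the step and 1.52 Å after the step. For C1-C5 at the saddle the forecast stood at 2.00 Å, 0.02 Å too short. Pd2-C1 is 2.07 Å before the step and 2.16 Å in the transition state. For Pd2-C1 at the transition state the guess was 2.12 Å, 0.04 Å too short. Pd2-C5 is 2.35 Å before the step, 2.32 Å in the transition state and 2.69 Å after the step. Before the step C6-C5 is 1.36 Å, at the transition state 1.43 Å, after the step 1.53 Å. At the transition state Pd2-C6 is 2.10 Å, after the step 2.06 Å. At the saddle point Pd2-P3 is 2.29 Å; it is 2.38 Å before the step and 2.23 Å after the step. Pd2-P4 comes to 2.32 Å in the transition structure, against 2.28 Å before the step and 2.37 Å after the step.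

A: And the energies?

B: OrbMol v2 imitates ωB97M-V/def2-TZVPD; a small network trained at this level on like steps corrected its electronic energies.

A: Where does the count begin?

B: Barriers count from the starting form, in gas-phase electronic energy, save where noted. This step has a barrier that comes to 8.5 kcal/mol in electronic energy. The barrier is that of a single starting conformer. The guess of 15.0 kcal/mol for the barrier in electronic energy ended up 6.5 kcal/mol too high.

A: And the far end of the step?

B: Counted from the start, the final form is 15.1 kcal/mol lower in electronic energy. The forecast of -14.0 kcal/mol for the end minus the start in electronic energy ended up 1.1 kcal/mol too high. The final form faces a return barrier of 23.6 kcal/mol in electronic energy.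

A: What about free energy?

B: The calculation gives 8.6 kcal/mol as the free energy of activation at 298 K and one atmosphere (Grimme's treatment of low modes). Thermal terms come from the potential without the correction. The free energy of the step at 298 K comes to -14.7 kcal/mol.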